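I have two bonds to settle in `C[C@H](c1c(F)c(F)c(F)c(F)c1F)[CH:9]=[O+:7][BH3-:6]>>C[C@H](c1c(F)c(F)c(F)c(F)c1F)[CH2:9][O:7][BH2:6]`: H6-C9 forms and B6-H6 breaks. The step drawn here, read from left to right, is a hydride shift from boron to carbon in the Lewis adduct of a borane and a carbonyl compound.

I read the left side now. C9 is drawn double to O7. O7 carries a formal plus charge and B6 carries a formal minus charge. B6 holds three hydrogens, and H6 is one of them. C9 holds one other hydrogen and a bond to a stereocentre. That stereocentre carries a methyl group and a ring of six carbons with five fluorine atoms on it.

Now the right side. The former H6 sits on C9. C9-O7 drops to a single bond. B6 keeps O7 and two hydrogens, and the formal charges are gone. O7 stands between C9 and B6 on both sides. So H6 leaves the boron end of that chain and arrives at the carbon end. The ring and the stereocentre are drawn alike on both sides. I am settled on that reading, and I leave the structures here.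

I fix two conventions before any number. Bond orders are Wiberg bond orders in the IAO basis. Energies are given in electronic energy at B3LYP-D3(BJ)/def2-SVP in the gas phase, unless something else is named, and a barrier is counted from the minimum at the reactant end of the path.

Where does the transition state lie? The transition state comes at 10% of the stretch of the path in which the bonds change. How far have the bond changes come there? Judged by how far the bond changes have come, the transition state is early.

How high is the climb? The calculation finds a barrier in electronic energy above the minimum at the reactant end of the path at B3LYP-D3(BJ)/def2-SVP in the gas phase that comes to 14.8 kcal/mol. Beside it stands a barrier in electronic energy above the minimum at the reactant end of the path at ωB97M-V/def2-TZVP//B3LYP-D3(BJ)/def2-SVP in the gas phase that comes to 13.7 kcal/mol.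

I note the shape of the path and move on. Along the path the bonds change in one stage.

My eyes go to H6, with C9 on one side and B6 on the other. What are the lengths and bond orders of H6-C9 and B6-H6 once the path has passed the transition state? 53% into the stretch of the path in which the bonds change, the electronic energy at B3LYP-D3(BJ)/def2-SVP in the gas phase stands at 2.0 kcal/mol below the minimum at the reactant end of the path; H6-C9 is 1.26 Å long (bond order 0.59), B6-H6 is 1.46 Å long (0.30).

I stay with H6 and pick one more point. What do H6-C9 and B6-H6 show there? 97% into that stretch the energy stands at -14.4 kcal/mol; H6-C9 is 1.12 Å long (bond order 0.87), B6-H6 is 1.97 Å long (0.05). At 97% of that stretch the path is not yet at its end: the energy there lies 26.3 kcal/mol above the minimum at the product end of the path. The calculation gives a reaction energy of -40.7 kcal/mol in electronic energy between the minima at the two ends of the path at B3LYP-D3(BJ)/def2-SVP in the gas phase.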